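The 3-cyanophenyl member: `N#Cc1cccc(C[N+:2]([B-:4](F)(F)[CH2:3][CH:7]=[CH2:5])=[CH2:8])c1>>N#Cc1cccc(C[N:2]([B:4](F)F)[CH2:8][CH2:5][CH:7]=[CH2:3])c1`

The 3-fluorophenyl member: `Fc1cccc(C[N+:2]([B-:4](F)(F)[CH2:3][CH:7]=[CH2:5])=[CH2:8])c1>>Fc1cccc(C[N:2]([B:4](F)F)[CH2:8][CH2:5][CH:7]=[CH2:3])c1`

Read from left to right, both reactions drawn here are of one class: each is a transfer of the allyl group from boron to the imine carbon within the adduct of an allylborane with an imine, over a ring of six, giving an aminoborane.

Same in both members: the reacting core. Each reactant has a boron, B4, that carries two fluorines, N2, and the allyl chain C3-C7-C5, attached through C3. N2 is the imine nitrogen: it is double-bonded to the methylene carbon C8 and also carries a benzyl group. As drawn, N2 has a formal plus charge and B4 a formal minus charge. C7 and C5 make the alkene, with C5 as its terminal methylene; C3 is the methylene on boron.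

In both reactions C5-C8 forms and C3-B4 breaks. C5-C7 drops to a single bond, C7-C3 rises to a double bond, and N2-C8 drops to a single bond. B4-N2 is drawn single on both sides.

The one group that is changed is the substituent on the benzyl ring: a cyano group in the 3-cyanophenyl member, a fluorine in the 3-fluorophenyl member. It sits meta to the ring carbon that holds the benzylic methylene, and that methylene is bonded to N2. So the group is on no reacting atom and next to none.

Each product is a neutral aminoborane: N2 carries B4 with its two fluorines, the benzyl group, and a butenyl chain C8-C5-C7-C3 that ends in the terminal alkene C7-C3.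

A barrier means, for both members, the height above the reactant at its lowest located minimum; electronic energy and the gas phase apply to every barrier here; two barriers that lie 1.0 kcal/mol or less apart count as too close to call; one set of geometries, from B3LYP-D3(BJ)/def2-SVP, serves both levels.

The 3-cyanophenyl member comes to a barrier of 6.6 kcal/mol at M06-2X/def2-TZVP, the 3-fluorophenyl member to one of 8.3 kcal/mol: the 3-cyanophenyl member has the lower barrier, by 1.7 kcal/mol.

At ωB97M-V/def2-TZVP, the 3-cyanophenyl member has a barrier of 7.4 kcal/mol and the 3-fluorophenyl member one of 9.2 kcal/mol, a gap of 1.8 kcal/mol with the 3-cyanophenyl member as the lower.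

Between M06-2X/def2-TZVP and ωB97M-V/def2-TZVP the two barriers move by +0.8 kcal/mol (the 3-cyanophenyl member) and +0.9 kcal/mol (the 3-fluorophenyl member); taken as the 3-fluorophenyl member's barrier less the 3-cyanophenyl member's, the gap is +1.7 kcal/mol at M06-2X/def2-TZVP and +1.8 kcal/mol at ωB97M-V/def2-TZVP, a move of 0.1 kcal/mol.

Over 101 counted pairs, made of 97 reactions of this class, the sizes of the moves have these medians: 0.9 kcal/mol for a barrier, 0.2 kcal/mol for a gap; for eight of ten gaps the move is 0.4 kcal/mol or less; of the 78 pairs whose gap is called at M06-2X/def2-TZVP, the order at ωB97M-V/def2-TZVP is the same in 76, the reverse in none and too close to call in 2; this pair is one of those counted.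

For a further pair of this class, the gap at ωB97M-V/def2-TZVP is estimated as the gap at M06-2X/def2-TZVP, plus or minus 0.4 kcal/mol in eight cases of ten; a single barrier is another matter: its median move, 0.9 kcal/mol, is at least twice the gap's, 0.2 kcal/mol; these numbers are on the change of level alone, not on how true either level is.

With 0.1 kcal/mol, the move of this pair's gap lies within the allowance of 0.4 kcal/mol; the 3-cyanophenyl member has the lower barrier at M06-2X/def2-TZVP and at ωB97M-V/def2-TZVP alike: the order holds.

How often such an estimate holds was counted on some computed cases of the class; for further cases it may hold less often.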